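`[H]/N=[CH:9]/[O:7]/[CH:8]=[NH+:3]\[C-:1](C)C`

Two bonds define this step: C1-C9 forms and C9-O7 breaks. In the reactant `[H]/N=[CH:9]/[O:7]/[CH:8]=[NH+:3]\[C-:1](C)C`, C1 is a formally anionic carbon bearing two methyl groups, bonded to the formally cationic N3. N3 is doubly bonded to C8, C8 is linked to O7, and O7 carries the imine carbon C9. In the product `[H]/N=[CH:9]/[C:1](C)(C)[NH:3][CH:8]=[O:7]`, C9 sits on C1, and what remains of the chain is a formamide unit in which C8-O7 rises to a double bond and N3-C8 drops to a single bond. The imidoyl group thus migrates from oxygen to carbon within one molecule.

What the drawings leave open is the geometry at the saddle point. How close has C1 come to C9 there, and how much has C9-O7 stretched? The optimised structure shows lengths of 2.32 Å for C1-C9 and 1.48 Å for C9-O7 at the transition state. For reference, the calculation places C9-O7 at 1.35 Å at the reactant end of the path and C1-C9 at 1.53 Å at the product end of the path.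

How much of the bonding change do these distances represent? A definition is needed here: by bond order is meant the Wiberg bond order in the IAO basis, by charge the IAO charge, at B3LYP-D3(BJ)/def2-SVP. On that basis C1-C9 has made 26% of its change in bond order at the transition state, and C9-O7 has made 22% of its change in bond order. As to location along the path, the transition state is early, and the path has a single stage.

Which of the two stretches does the reactive vibration contain? The saddle point has a single imaginary frequency of 362i cm-1, and of the stretching of the two forming and breaking bonds in the imaginary mode, C1-C9 makes up 85%.

Does charge build up on the carbon that attacks? The analysis assigns 0.02 e on C1 at the reactant end of the path and -0.09 e on C1 at the transition state.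

The energies remain, with one convention: unless something else is named, an energy here is an electronic energy at M06-2X/def2-TZVP on geometries from B3LYP-D3(BJ)/def2-SVP in the gas phase, and a barrier is counted from the minimum at the reactant end of the path. How high is the climb? The computed profile has a barrier in electronic energy above the minimum at the reactant end of the path at M06-2X/def2-TZVP//B3LYP-D3(BJ)/def2-SVP in the gas phase that comes to 18.3 kcal/mol. Where does the step end? The migration closes with a reaction energy of -60.2 kcal/mol in electronic energy between the minima at the two ends of the path at M06-2X/def2-TZVP//B3LYP-D3(BJ)/def2-SVP in the gas phase.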